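The forecaster's first thought on seeing `Fc1cc(F)cc(-[n:9]2[n:2][n:8][c:6](-c3ccccc3)[n:7]2)c1>>Fc1cc(F)cc([N-:9][N+:7]#[C:6]c2ccccc2)c1.[N:2]#[N:8]` was that this five-membered ring would resist being cut. As drawn, from left to right, this step is a loss of dinitrogen from a 2,5-disubstituted tetrazole to a nitrile imine.

Reading the labels for myself: the ring runs N9, N2, N8, C6, N7 and back to N9. The difluorophenyl group stands on N9 and the phenyl group on C6. Two bonds break, C6-N8 and N9-N2, so N2 and N8 leave as one unit, drawn on the right as a triple bond. N7 stays bonded to both N9 and C6. In the other product N9 carries a formal negative charge and N7 a formal positive charge, and C6-N7 is drawn as a triple bond.

Now the forecaster's line of thought, kept short. The forecaster reasoned that the bonding of the ring would have to be disrupted before any payoff from dinitrogen could arrive. That payoff was expected to come mainly past the transition state. The forecaster argued that the release of dinitrogen would still make the step feasible on heating. The phenyl group on C6 was thought to spread the partial positive character near N7 and C6. The forecaster reasoned that the electron-poor difluorophenyl group should help carry the negative charge on N9 and lower the barrier somewhat. Even so, the forecaster judged that the cost of opening the ring would set the height of the barrier. Both breaking bonds should be strongly stretched at the saddle point, because much of the bonding of the ring would have to go before the fragments could separate. The forecaster guessed one length for each of them. The forecaster concluded that long bonds and a product-like distribution of charge would place the transition state late.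

Now the calculation, beginning with the geometry. The ring itself has C6-N8 at 1.37 Å at the reactant end of the path and N9-N2 at 1.33 Å. Going over to the saddle point, the optimised structure has C6-N8 at 1.78 Å at the transition state. The forecast of 2.05 Å for C6-N8 was 0.27 Å too long. The saddle point also shows N9-N2 at 2.23 Å. Regarding this bond, the forecast of 1.95 Å for N9-N2 was 0.28 Å too short.

What does all that stretching cost in energy? The level is B3LYP-D3(BJ)/def2-TZVP//B3LYP-D3(BJ)/def2-SVP in the gas phase and the energies are given in electronic energy with zero-point energy, unless something else is named; a barrier is counted from the minimum at the reactant end of the path. The climb comes out as a barrier of 29.7 kcal/mol in electronic energy with zero-point energy above the minimum at the reactant end of the path at B3LYP-D3(BJ)/def2-TZVP//B3LYP-D3(BJ)/def2-SVP in the gas phase. The blind forecast of 37.0 kcal/mol for the barrier in electronic energy with zero-point energy above the minimum at the reactant end of the path at B3LYP-D3(BJ)/def2-TZVP//B3LYP-D3(BJ)/def2-SVP in the gas phase was 7.3 kcal/mol too high. The step as a whole comes with a reaction energy in electronic energy with zero-point energy between the minima at the two ends of the path at B3LYP-D3(BJ)/def2-TZVP//B3LYP-D3(BJ)/def2-SVP in the gas phase that comes to 5.2 kcal/mol.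

Next question: how far have the bonds come at the saddle point? The bond orders are of Wiberg's kind, in the IAO basis and the charges are IAO charges, at B3LYP-D3(BJ)/def2-SVP. The saddle point shows a bond order of 0.52 for C6-N8 at the transition state and a bond order of 0.28 for N9-N2. The two bonds drawn as triple on the right, C6-N7 and N2-N8, show a bond order of 1.85 for C6-N7 and a bond order of 2.55 for N2-N8.

Then the charges on the departing pair, each atom at both points. The ring holds N8 with a charge of -0.20 e at the reactant end of the path and N2 with a charge of -0.09 e. The saddle point has N8 with a charge of -0.04 e at the transition state and N2 with a charge of -0.02 e.

As for the course of the change, along the path the bonds change in one stage, and along the path C6-N8 lags behind N9-N2. In terms of progress, C6-N8 stands at 60% of its change in bond order at the transition state. For the other ring bond, N9-N2 stands at 78% of its change in bond order. On average the two breaking bonds stand at 69% of their change in bond order. The blind forecast that the transition state would be late holds: the saddle point is late.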